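The bonds to be made and broken are read off the reaction as drawn: `CC[N+:4](=[CH2:9])[O-:5].COC[N:2]=[CH2:1]>>CC[N:4]1[CH2:9][N:2](COC)[CH2:1][O:5]1`. The step drawn here, read from left to right, is a 1,3-dipolar cycloaddition of a nitrone to an imine. Two bonds form: C9-N2 and O5-C1. C9-N4 drops to a single bond. N2-C1 drops to a single bond. The nitrone carries an ethyl group on N4, which bears the formal positive charge; N4 is double-bonded to the methylene carbon C9 and single-bonded to O5, which bears the formal negative charge. C9 holds two hydrogens and no other substituent. In the imine, C1 also holds two hydrogens, and the nitrogen N2 bears a methoxymethyl group, whose methylene carbon stands between N2 and the ether oxygen. The product is an uncharged ring of five atoms, running O5, N4, C9, N2, C1 and back to O5. All barriers rest on electronic energies from B3LYP-D3(BJ)/def2-SVP; no structure was relaxed in a solvent model: each such model acts on the gas-phase geometries as they are; the zero of every barrier is the separated molecules. This step's barrier stands at 8.4 kcal/mol in the gas phase and at 11.5 kcal/mol in a conductor-like polarizable continuum model of acetonitrile, a shift of +3.1 kcal/mol with the change of medium. Across the 65 steps counted in this class, the shift of the barrier has +3.7 kcal/mol as its median and +2.4 kcal/mol to +4.8 kcal/mol as the span of eight in ten; this step is not one of the counted; it lies within that span. If a further step of this class is in question, the class's rule gives that step's barrier in the conductor-like model of acetonitrile as the one in the gas phase plus 3.7 kcal/mol, plus or minus 1.3 kcal/mol, the farthest that the span runs from its median; such a margin leaves the continuum model's own error aside. For the step at hand, 8.4 kcal/mol plus 3.7 kcal/mol gives 12.1 kcal/mol; computed in the conductor-like model of acetonitrile, the barrier is 11.5 kcal/mol, and that leaves 0.6 kcal/mol, inside the margin; without the 3.7 kcal/mol of the rule the gap is 3.1 kcal/mol. The transition state computed for this step is the exo one.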